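Let us put both partners on the board and read what hangs on the reacting atoms. In `CC/[CH:4]=[N+:6](/C)[O-:9]`, C4 carries one hydrogen and an ethyl group, N6 carries a methyl group and the formal positive charge, and O9 carries the formal negative charge. In `C[C:2]#[C:7]Br`, C2 bears a methyl group and C7 bears the bromine.

Now the product, `CC[C@H:4]1[N:6](C)[O:9][C:7](Br)=[C:2]1C`. C4-C2 forms and O9-C7 forms, so a ring of five atoms closes. C4-N6 drops to a single bond. C2-C7, drawn triple at the start, is drawn double in the ring, with the bromine still on C7 next to the ring oxygen and the methyl group still on C2 next to C4. At the saddle point the reacting atoms C4, N6, O9, C7 and C2 form a ring of five atoms.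

The saddle point and the minima on both sides are optimised at B3LYP-D3(BJ)/def2-SVP. We keep those geometries and evaluate the energy again at each of three further levels. That leaves us with two questions. What does going from the geometry's own level to each of the others do to the barrier of this step? And what does it leave for the reaction energy?

Before any energy goes on the board, we fix our convention: what follows is electronic energy at B3LYP-D3(BJ)/def2-SVP in the gas phase wherever nothing else is named, with each barrier counted from the separated molecules.

We take the shifts one level after another. We start with the neighbour in name, where set against B3LYP-D3(BJ)/def2-SVP, B3LYP/6-31G(d)//B3LYP-D3(BJ)/def2-SVP raises the barrier, counted from the separated molecules, by 6.5 kcal/mol, both in electronic energy in the gas phase. Next on our board, set against B3LYP-D3(BJ)/def2-SVP, M06-2X/def2-TZVP//B3LYP-D3(BJ)/def2-SVP raises the barrier, counted from the separated molecules, by 6.3 kcal/mol, both in electronic energy in the gas phase. For the remaining level, set against B3LYP-D3(BJ)/def2-SVP, PBE0-D3(BJ)/def2-SVP//B3LYP-D3(BJ)/def2-SVP moves the barrier, counted from the separated molecules, by 0.8 kcal/mol, which counts as about the same, both in electronic energy in the gas phase.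

Now the heights themselves. The reference for this saddle point is an 11.3 kcal/mol barrier in electronic energy above the separated molecules at B3LYP-D3(BJ)/def2-SVP in the gas phase. Beside it we write a 17.9 kcal/mol barrier in electronic energy above the separated molecules at B3LYP/6-31G(d)//B3LYP-D3(BJ)/def2-SVP in the gas phase. Under that comes a 17.6 kcal/mol barrier in electronic energy above the separated molecules at M06-2X/def2-TZVP//B3LYP-D3(BJ)/def2-SVP in the gas phase. The column of barriers closes with a 10.5 kcal/mol barrier in electronic energy above the separated molecules at PBE0-D3(BJ)/def2-SVP//B3LYP-D3(BJ)/def2-SVP in the gas phase.

The other side of the step gets its own column, in the same order of levels. For the ring closure the calculation gives a reaction energy of -50.7 kcal/mol in electronic energy between the separate, relaxed molecules of the two sides at B3LYP-D3(BJ)/def2-SVP in the gas phase. The next entry is a reaction energy of -45.8 kcal/mol in electronic energy between the separate, relaxed molecules of the two sides at B3LYP/6-31G(d)//B3LYP-D3(BJ)/def2-SVP in the gas phase. Then we have a reaction energy of -48.6 kcal/mol in electronic energy between the separate, relaxed molecules of the two sides at M06-2X/def2-TZVP//B3LYP-D3(BJ)/def2-SVP in the gas phase. The final entry on the board is a reaction energy of -57.3 kcal/mol in electronic energy between the separate, relaxed molecules of the two sides at PBE0-D3(BJ)/def2-SVP//B3LYP-D3(BJ)/def2-SVP in the gas phase.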